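Problem. A hydroxylamine nitrogen and its neighbours change places in `C[N:2](N)[C:6](C)(C)[NH:7][OH:1]>>C[N:2](N)[NH:7][C:6](C)(C)[OH:1]`. Energies are given in electronic energy at B3LYP-D3/TZVP in the gas phase, unless something else is named, and a barrier is counted from the reactant as the data set optimised it on its own. The energies are the RGD1 data set's own, at B3LYP-D3/TZVP; the set assigned the saddle point to this reaction with a trained classifier and reports no path followed from it at a DFT level; bond orders and charges are ours, at B3LYP-D3(BJ)/def2-SVP on the data set's geometries. How high is the barrier of this rearrangement, and which of the two new bonds, N2-N7 or C6-O1, is further along at the transition state?

Solution. Read the reactant as drawn. The carbon C6 carries two methyl groups, the hydrazine nitrogen N2 and the nitrogen N7, and N7 in turn holds the hydroxyl oxygen O1. In the product N7 sits between N2 and C6, and the hydroxyl group stands on C6. Four bonds change between the two drawings. C6-N2 breaks and N7-O1 breaks. N2-N7 forms and C6-O1 forms. The bond between C6 and N7 is there on both sides. The four reacting atoms are N2, C6, N7 and O1, and at the saddle point they make a ring of four atoms.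

What does this ring look like? The calculation gives 1.67 Å for N2-N7 and 2.28 Å for C6-O1 and 1.70 Å for C6-N2 and 2.24 Å for N7-O1 at the transition state.

How far has each bond changed in that one picture? A word on the measure is needed here: the charges are IAO charges and the bond orders are of Wiberg's kind, in the IAO basis, at B3LYP-D3(BJ)/def2-SVP on the data set's geometries. For the two bonds that break, the calculation finds that the bond order of N7-O1 at the transition state, 0.22, is smaller than that of C6-N2, 0.61. In shares of the change, N7-O1 has made 81% of its change in bond order at the transition state, and C6-N2 has made 38% of its change in bond order. For the two bonds that form, which the problem asks about, the bond order of N2-N7 at the transition state, 0.67, is larger than that of C6-O1, 0.13. As shares, N2-N7 has made 66% of its change in bond order at the transition state, and C6-O1 has made 12% of its change in bond order.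

Where does the hydroxyl group stand, with both of its bonds to the ring being those of low bond order? Its charge speaks to that question: the calculation shows O1 with a charge of -0.90 e, beside C6 with a charge of 0.34 e.

How evenly do the four bonds share the change? The calculation gives a synchronicity of 0.67 at the transition state, and the four forming and breaking bonds have made 49% of their change in bond order on average at the transition state.

Now the height of the climb. The calculation gives a barrier in electronic energy at B3LYP-D3/TZVP in the gas phase (above the reactant as the data set optimised it on its own) that comes to 66.6 kcal/mol. What does the exchange of bonds come to between the two sides? The calculation gives a reaction energy of -23.9 kcal/mol in electronic energy at B3LYP-D3/TZVP in the gas phase (between the molecules of the two sides, each as the data set optimised it on its own). For the way back it gives a reverse barrier of 90.4 kcal/mol in electronic energy at B3LYP-D3/TZVP in the gas phase (above the product as the data set optimised it on its own).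

The answer: a barrier of 66.6 kcal/mol in electronic energy at B3LYP-D3/TZVP in the gas phase (above the reactant as the data set optimised it on its own); N2-N7 further along than C6-O1 at the transition state.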